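Bonds first. Two have to be made in `O=[C:2]=[C:5](Cl)Cl.CC(=O)[C:8]#[CH:6]>>CC(=O)[C:8]1=[CH:6][C:2](=O)[C:5]1(Cl)Cl`: C5-C8 forms and C2-C6 forms. C2 and C5 are double-bonded to each other on the left, and C5-C2 drops to a single bond on the right. C6 and C8 are joined by a triple bond on the left and by a double bond on the right.

Now I read the atoms. C2 carries the oxygen on both sides. C5 carries the two chlorines on both sides. C8 carries the acetyl group, and C6 carries the one hydrogen. So the carbon with the chlorines bonds to the carbon with the acetyl group, and the carbon with the oxygen bonds to the carbon with the hydrogen. The product has a four-membered ring. That ring holds one carbon-carbon double bond, and the two chlorines share one ring carbon.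

The step drawn here, read from left to right, is a [2+2] cycloaddition of a ketene with an alkyne to a cyclobutenone.

Now the path. The path runs in one stage. Where does the transition state lie? The transition state is reached at 18% of the stretch of the path in which the bonds change.

I need energies now. Unless something else is named, an energy here is an electronic energy at B3LYP-D3(BJ)/def2-SVP in the gas phase and a barrier is counted from the complex of the two partners. How high is the transition state? In the calculation the climb comes out as a 16.8 kcal/mol barrier above the complex of the two partners, in electronic energy at B3LYP-D3(BJ)/def2-SVP in the gas phase. Beside it stands a 22.0 kcal/mol barrier above the complex of the two partners, in electronic energy at ωB97M-V/def2-TZVP//B3LYP-D3(BJ)/def2-SVP in the gas phase.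

Next I take the two forming bonds, C2-C6 and C5-C8. I fix my terms for them. Charges are IAO charges and bond orders are Wiberg bond orders in the IAO basis. How far have they come at the transition state? The two forming bonds have made 30% of their change in bond order at the transition state, on average: by that measure (under 40% early, over 60% late) it is early; where it lies on the way, in per cent of the stretch, is another measure. Do they change together or one after the other? Along the path C2-C6 changes before C5-C8. At what point of the stretch does each reach half of its change? C2-C6 reaches half of its change at 19% of the stretch of the path in which the bonds change, and C5-C8 reaches half of its change at 67% of that stretch.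

I turn to the atoms: C2 and C6, then C5 and C8. 25% into the stretch of the path in which the bonds change, the electronic energy at B3LYP-D3(BJ)/def2-SVP in the gas phase stands at 16.3 kcal/mol above the complex of the two partners; C5-C8 is 2.85 Å long (bond order 0.18), C2-C6 is 1.63 Å long (0.68). I stay with the same two pairs, C2 with C6 and C5 with C8. 75% into that stretch the energy stands at 3.8 kcal/mol; C5-C8 is 2.15 Å long (bond order 0.60), C2-C6 is 1.51 Å long (0.94). From the point at 75% of that stretch the energy has 58.3 kcal/mol yet to fall to the minimum at the product end of the path. The whole step carries a reaction energy of -54.5 kcal/mol between the minima at the two ends of the path, in electronic energy at B3LYP-D3(BJ)/def2-SVP in the gas phase.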